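`CCOC(=O)c1ccc(-[c:7]2[n:1][s:4][c:3](=O)[o:9]2)o1`

C7 carries a furan ring, and the far side of that furan carries an ester group. N1 sits next to C7, S4 next to N1 and C3 next to S4, and O9 closes the five-membered ring from C3 back to C7. C3 also bears an exocyclic oxygen. What exactly does the drawing commit to? The step as drawn is `CCOC(=O)c1ccc(-[c:7]2[n:1][s:4][c:3](=O)[o:9]2)o1>>CCOC(=O)c1ccc([C:7]#[N+:1][S-:4])o1.O=[C:3]=[O:9]`. Two ring bonds break: C7-O9 and S4-C3. C3 leaves with O9 and its exocyclic oxygen, while C7, N1 and S4 stay on the furan. The step drawn here, read from left to right, is a loss of carbon dioxide from a 1,3,4-oxathiazol-2-one to a nitrile sulfide.

How much of this can be foreseen from the structures alone? The forecaster expected C7-O9 to give way first. The forecaster reasoned that lengthening C7-O9 would build nitrilium-like character at C7 and N1, and that the furan would stabilise it. The forecaster judged S4-C3 to be the weaker bond by itself, but it argued that breaking this bond first would leave an acyl-cation-like C3 with only O9 to help. S4-C3 was thought to lag behind and to finish as the carbon dioxide straightened out. The forecaster reasoned that bending toward two linear products would make the transition state resemble the products. The forecaster concluded that the transition state would be late. The forecaster pictured a single stage with no intermediate. It reasoned that the step would demand considerable heating, and it assumed that the remote ester group would nudge the barrier up only a little.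

Now the terms of the count: unless something else is named, an energy here is an electronic energy at B3LYP-D3(BJ)/def2-SVP in the gas phase, and a barrier is counted from the minimum at the reactant end of the path. Bond orders are Wiberg bond orders in the IAO basis.

Where do C7-O9 and S4-C3 stand on the way up? At 23% of the stretch of the path in which the bonds change the electronic energy at B3LYP-D3(BJ)/def2-SVP in the gas phase is 23.2 kcal/mol above the minimum at the reactant end of the path, with C7-O9 at 1.70 Å (bond order 0.70), S4-C3 at 2.02 Å (0.79).

And where is the transition state? The transition state lies at 50% of the stretch of the path in which the bonds change. Judged by bond order instead, the blind forecast that the transition state would be late holds: the two breaking bonds have made 62% of their change in bond order at the transition state, on average: by that measure (under 40% early, over 60% late) it is late; where it lies on the way, in per cent of the stretch, is another measure.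

Does C7-O9 really give way before S4-C3? The blind forecast that C7-O9 would change before S4-C3 along the path has the numbers leaning in its favour: they put C7-O9 ahead, though not by enough on every measure for a firm call. Bond by bond, C7-O9 is half changed at 35% of the stretch of the path in which the bonds change, and S4-C3 is half changed at 49% of that stretch. At the transition state, C7-O9 is further along than S4-C3.

How many stages does the path have? The blind forecast that the path would run in one stage holds: the path runs in one stage.

How high is the pass? The calculation gives a 44.0 kcal/mol barrier in electronic energy above the minimum at the reactant end of the path at ωB97M-V/def2-TZVP//B3LYP-D3(BJ)/def2-SVP in the gas phase. The path's own figure is a 35.4 kcal/mol barrier in electronic energy above the minimum at the reactant end of the path at B3LYP-D3(BJ)/def2-SVP in the gas phase. The blind forecast of 32.0 kcal/mol for the barrier in electronic energy above the minimum at the reactant end of the path at B3LYP-D3(BJ)/def2-SVP in the gas phase was 3.4 kcal/mol too low.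

What remains of C7-O9 and S4-C3 past the pass? At 100% of the stretch of the path in which the bonds change the electronic energy at B3LYP-D3(BJ)/def2-SVP in the gas phase is 19.6 kcal/mol above the minimum at the reactant end of the path, with C7-O9 at 2.45 Å (bond order 0.02), S4-C3 at 2.72 Å (0.10). The point at 100% of that stretch is not the path's end: its energy stands 12.2 kcal/mol above the minimum at the product end of the path. The step as drawn carries a 7.4 kcal/mol reaction energy in electronic energy between the minima at the two ends of the path at B3LYP-D3(BJ)/def2-SVP in the gas phase. B3LYP-D3(BJ)/def2-SVP puts this step's reaction energy too low: on the same geometries ωB97M-V/def2-TZVP gives +17.9 kcal/mol.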